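The question is how high the barrier of the step `CC(=O)[C:1]#[N+:7][O-:6].CCC[C:5]#[C:3]C>>CCC[c:5]1[c:1](C(C)=O)[n:7][o:6][c:3]1C` is, and in which kind of energy and from which zero that height is counted.

C1 carries an acetyl group and is triply bonded to N7, which bears O6. C5 carries a propyl group, C3 carries a methyl group, and a triple bond joins the two. C1-C5 and O6-C3 form in this step and close a five-membered ring. As drawn, from left to right, this step is a 1,3-dipolar cycloaddition of a nitrile oxide to an alkyne.

The forecaster reasoned that the acetyl group on C1 would pull electron density from the nitrile carbon and lower the empty orbital of the dipole. It also reasoned that the propyl and methyl groups would raise the filled orbital of the alkyne. That electronic match should keep the barrier fairly low for an internal alkyne. The forecaster expected the groups on both alkyne carbons to add to the barrier, chiefly the propyl chain on C5 against the acetyl group on C1. The forecaster reasoned that the step would release energy because two pi bonds would be exchanged for two new sigma bonds. The new ring and the loss of the high-energy nitrile oxide should add to that release.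

For the numbers, barriers are counted from the separated molecules; unless something else is named they are given in electronic energy, in the gas phase, at ωB97M-V/def2-TZVP//B3LYP-D3(BJ)/def2-SVP. The calculation starts from a 13.5 kcal/mol barrier in electronic energy above the separated molecules at ωB97M-V/def2-TZVP//B3LYP-D3(BJ)/def2-SVP in the gas phase. The blind forecast of 12.0 kcal/mol for the barrier in electronic energy above the separated molecules at ωB97M-V/def2-TZVP//B3LYP-D3(BJ)/def2-SVP in the gas phase came out 1.5 kcal/mol too low, which counts as a hit.

Now the kinds of energy, one after the other. With zero-point energy, the saddle point stands at a 14.1 kcal/mol barrier in electronic energy with zero-point energy above the separated molecules at ωB97M-V/def2-TZVP//B3LYP-D3(BJ)/def2-SVP in the gas phase. The next quantity is the heat that must be taken up at constant pressure to reach the saddle point. For this step the calculation has a 13.7 kcal/mol barrier in enthalpy above the separated molecules at ωB97M-V/def2-TZVP//B3LYP-D3(BJ)/def2-SVP in the gas phase. Free energy brings a 27.4 kcal/mol barrier in free energy (harmonic, 1 atm) above the separated molecules at ωB97M-V/def2-TZVP//B3LYP-D3(BJ)/def2-SVP in the gas phase. With the low modes treated after Grimme, the value is a 27.8 kcal/mol barrier in free energy (low modes after Grimme, 1 atm) above the separated molecules at ωB97M-V/def2-TZVP//B3LYP-D3(BJ)/def2-SVP in the gas phase. Taking the standard state as a molar concentration then gives a 25.9 kcal/mol barrier in free energy (low modes after Grimme, 1 M) above the separated molecules at ωB97M-V/def2-TZVP//B3LYP-D3(BJ)/def2-SVP in the gas phase.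

Everything so far counts from the separated molecules. A second starting point gives a 20.1 kcal/mol barrier in electronic energy above the complex of the two partners at ωB97M-V/def2-TZVP//B3LYP-D3(BJ)/def2-SVP in the gas phase. The same zero yields a 20.5 kcal/mol barrier in free energy (low modes after Grimme, 1 M) above the complex of the two partners at ωB97M-V/def2-TZVP//B3LYP-D3(BJ)/def2-SVP in the gas phase.

Last comes where the step leads. The path closes with a reaction energy in electronic energy between the minima at the two ends of the path at ωB97M-V/def2-TZVP//B3LYP-D3(BJ)/def2-SVP in the gas phase that comes to -81.3 kcal/mol. The geometry level has a reaction energy in electronic energy between the minima at the two ends of the path at B3LYP-D3(BJ)/def2-SVP in the gas phase that comes to -75.6 kcal/mol. The two sides show a reaction energy in electronic energy between the separate, relaxed molecules of the two sides at ωB97M-V/def2-TZVP//B3LYP-D3(BJ)/def2-SVP in the gas phase that comes to -88.6 kcal/mol. The blind forecast of -68.0 kcal/mol for the reaction energy in electronic energy between the separate, relaxed molecules of the two sides at ωB97M-V/def2-TZVP//B3LYP-D3(BJ)/def2-SVP in the gas phase came out 20.6 kcal/mol too high.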